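Reading `Cl[C:7]#[N+:2][N-:1]c1ccccc1.[CH2:8]=[CH2:3]>>Cl[C:7]1=[N:2][N:1](c2ccccc2)[CH2:3][CH2:8]1`, the bonds to make are C7-C8 and N1-C3. As drawn, from left to right, this step is a 1,3-dipolar cycloaddition of a nitrile imine to an alkene. The nitrile imine `Cl[C:7]#[N+:2][N-:1]c1ccccc1` is a chain of three heavy atoms, C7, N2 and N1. C7 carries a chlorine atom and is triple-bonded to N2. N2 bears a formal positive charge and is singly bonded to N1, which bears a formal negative charge and a phenyl ring. The alkene is ethene, `[CH2:8]=[CH2:3]`, with C8 double-bonded to C3; each of these two carbons is a methylene end with two hydrogens and no other substituent. The product `Cl[C:7]1=[N:2][N:1](c2ccccc2)[CH2:3][CH2:8]1` is a five-membered ring of C7, N2, N1, C3 and C8, with the two nitrogens next to each other and no formal charges. C7-C8 joins the chlorine-bearing carbon to one methylene end, and N1-C3 joins the phenyl-bearing nitrogen to the other. No bond breaks outright in the drawing. C8-C3 drops to a single bond, and C7-N2 drops to a double bond. The comparison is of electronic energies in the gas phase; by reaction energy is meant the difference between the separate, relaxed molecules of the two sides; the two levels differ in how the energy is computed, not in the structures: the geometries are those of B3LYP-D3(BJ)/def2-SVP. The reaction energy of this step is -74.4 kcal/mol at M06-2X/def2-TZVP, -77.2 kcal/mol at ωB97M-V/def2-TZVP, a shift of -2.8 kcal/mol. In this class, with 323 steps counted, shifts run from -4.1 kcal/mol to -2.9 kcal/mol in eight cases of ten, with a median of -3.4 kcal/mol; this step is among those counted and lies over that span. On a further step of the class, the reaction energy at ωB97M-V/def2-TZVP is estimated as the one at M06-2X/def2-TZVP less 3.4 kcal/mol, allowing 0.7 kcal/mol (how far that span reaches from its median); that margin is on the change of level alone. This step by the rule: -74.4 kcal/mol less 3.4 kcal/mol comes to -77.8 kcal/mol, where ωB97M-V/def2-TZVP gives -77.2 kcal/mol, 0.6 kcal/mol away, inside the margin; a step beyond the span's end nearer the median can still lie inside the margin, which is the span's longer side.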